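Which bonds change in `CC(=O)N(C)c1ccccc1-[c:5]1[n:9][n:6][n:7](C)[n:3]1>>CC(=O)N(C)c1ccccc1[C:5]#[N+:3][N-:7]C.[N:9]#[N:6]`, and what does the calculation say of the barrier of this step?

Two bonds have to break, C5-N9 and N7-N6, and both lie in the five-membered ring of the reactant. The step drawn here, read from left to right, is a loss of dinitrogen from a 2-substituted tetrazole to a nitrile imine.

That ring holds one carbon and four nitrogens, read round as C5, N9, N6, N7 and N3, with N3 closing back onto C5. The reactant is drawn without formal charges. A methyl group stands on N7, and N9, N6 and N3 carry no substituent. C5 bears a benzene ring, and the ring position next to that attachment holds an amide nitrogen with a methyl group and an acetyl group on it.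

With C5-N9 and N7-N6 broken, the ring opens into two fragments. N9 and N6 leave as dinitrogen, drawn with a triple bond between those two atoms. The other product is the open chain of the nitrile imine. C5 has three neighbours in the reactant and two in this product: the benzene ring and N3. C5-N3 is drawn there as a triple bond. N3 bears a formal positive charge, and N7, its neighbour with the methyl group, bears a formal negative charge.

Barriers are told in electronic energy, at B3LYP-D3(BJ)/def2-SVP; a solvent model enters by single points alone, on the geometries optimised in the gas phase; every barrier is taken from the reactant at its lowest located minimum.

This step has a barrier of 42.3 kcal/mol in the gas phase and one of 44.4 kcal/mol in a conductor-like polarizable continuum model of toluene, a shift of +2.1 kcal/mol with the change of medium.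

In the class as counted, 274 steps, eight of ten shifts lie from +0.6 kcal/mol to +2.0 kcal/mol, around a median of +1.7 kcal/mol; this step belongs to those counted and lies above that span.

For a further step that belongs to this class, add 1.7 kcal/mol to its barrier in the gas phase to estimate the one in the conductor-like model of toluene, the margin being 1.1 kcal/mol (so far does the span reach from its median); the margin tells how well the one medium's barrier can stand in for the other's, nothing on the continuum model's accuracy; with 1.1 kcal/mol of margin on 1.7 kcal/mol, eight cases of ten share the sign of the shift, while its size runs from +0.6 kcal/mol to +2.0 kcal/mol.

For the step at hand, 42.3 kcal/mol plus 1.7 kcal/mol gives 44.0 kcal/mol; in the conductor-like model of toluene the calculation finds 44.4 kcal/mol, and that leaves 0.4 kcal/mol, inside the margin; without the 1.7 kcal/mol of the rule the gap is 2.1 kcal/mol; a step past the span's end nearer the median may still be inside the margin, which goes by the longer side.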